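`C[C:9]1=[CH:4][C:5](=O)[C@:2]1(C)c1ccncc1`

The bonds to be made and broken all lie among C2, C4, C5 and C9 of `C[C:9]1=[CH:4][C:5](=O)[C@:2]1(C)c1ccncc1>>C/[C:9]([CH:4]=[C:5]=O)=[C:2](/C)c1ccncc1`. The step drawn here, read from left to right, is an electrocyclic ring opening of a cyclobutenone to a vinylketene. The reactant is a four-membered carbocycle, with C9, C4, C5 and C2 in that sequence around the ring and C2 joined back to C9. C9 and C4 share the ring's carbon-carbon double bond. C9 carries a methyl group, and C4 carries the one hydrogen on the ring. C5 is a carbonyl carbon, bonded to C4 and C2 within the ring and doubly bonded to its oxygen. C2 is the one saturated ring atom, a quaternary stereocentre with four different neighbours: C5, C9, a methyl group and a pyridine ring attached through its carbon para to the nitrogen.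

The bond that breaks is C5-C2, the single bond between the carbonyl carbon and the quaternary centre. No new bond joins two atoms that were apart in the reactant; the other changes are changes of order within the same carbon skeleton. C9-C2 rises to a double bond, C4-C9 drops to a single bond, and C5-C4 rises to a double bond. The pyridine ring, both methyl groups and the carbon-oxygen double bond are drawn unchanged on both sides of the arrow, and reactant and product are isomers. The product is an open chain with a ketene end: C5 now bears C4 and the oxygen alone, and C2 is no longer a stereocentre but an alkene carbon, drawn with its methyl group trans to the methyl group on C9 across C9-C2.

In this class one molecule passes through the saddle point; level, geometries and harmonic frequencies: B3LYP-D3(BJ)/def2-SVP, gas phase; both barriers count from the minimum at the reactant end of the path. Added here is the change in zero-point energy, the energy that a molecule's vibrations keep even at absolute zero. 24.7 kcal/mol in electronic energy, 23.2 kcal/mol with zero-point energy: a correction of -1.5 kcal/mol. Over 96 counted reactions of the class: a median of -1.6 kcal/mol, -1.8 kcal/mol to -1.4 kcal/mol for four in five. Taking 1.6 kcal/mol off the electronic barrier of each of these reactions gave the one with zero-point energy to within 0.2 kcal/mol in at least four cases in five: the margin to keep. Here: 23.1 kcal/mol with the median correction, 23.2 kcal/mol by the calculation: 0.1 kcal/mol apart, inside the margin.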